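`COC(=O)CC[C@H:2]([CH2:7]C)[O:8][C:9](SC)=[S:3]>>COC(=O)CC/[CH:2]=[CH:7]/C.CS[C:9](=[O:8])[SH:3]`

`CS[C:9]([O:8][C@@H:2](CC1OCCO1)[CH2:7]C)=[S:3]>>C/[CH:7]=[CH:2]/CC1OCCO1.CS[C:9](=[O:8])[SH:3]`

The two reactions shown share their class: either one, taken from left to right as drawn, is a Chugaev elimination.

The single change between the two structures is one group on the carbon chain: where the (methoxycarbonyl)methyl member has its (methoxycarbonyl)methyl group, the 1,3-dioxolan-2-yl member has a 1,3-dioxolan-2-yl group, a five-membered ring with two oxygens, attached through the ring carbon between them. On the left-hand side of each reaction stands one molecule. C2 bears O8 and C7; O8 is bonded to C9; C9 bears a methylthio group and is doubly bonded to S3; C7 bears H7 and a methyl group. On the right-hand side stand two molecules: an alkene holding C2 and C7, and a second molecule holding C9, O8, S3 and H7. In both reactions H7-S3 forms, while H7-C7 and C2-O8 break. C7-C2 rises to a double bond, O8-C9 rises to a double bond, and C9-S3 drops to a single bond. On the left-hand side the changed group stands on a methylene carbon bonded to C2, one carbon away from the reacting atoms. On the right-hand side it stands on that same methylene carbon, now bonded to the alkene carbon C2.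

Neither the kind of energy nor the level changes: each number is an electronic reaction energy at B3LYP-D3(BJ)/def2-SVP; reactants and products keep their gas-phase structures, and the solvent model is applied to these in a single-point calculation; a reaction energy is, for both members, the difference between the separate, relaxed molecules of the two sides, left-hand side subtracted from right-hand side; lower means further towards the negative; at 1.0 kcal/mol or less apart, two reaction energies are too close to call. The (methoxycarbonyl)methyl member has a reaction energy of 18.0 kcal/mol in the gas phase, the 1,3-dioxolan-2-yl member one of 16.6 kcal/mol: a difference of 1.4 kcal/mol, and the 1,3-dioxolan-2-yl member lies lower. In a conductor-like polarizable continuum model of toluene the reaction energy of the (methoxycarbonyl)methyl member is 17.2 kcal/mol and that of the 1,3-dioxolan-2-yl member 15.7 kcal/mol: a difference of 1.5 kcal/mol, and the 1,3-dioxolan-2-yl member lies lower. Subtracting the (methoxycarbonyl)methyl member's reaction energy from the 1,3-dioxolan-2-yl member's gives the energy of a formal exchange: the 1,3-dioxolan-2-yl member's reaction forwards, the (methoxycarbonyl)methyl member's backwards. The (methoxycarbonyl)methyl member's reaction energy shifts by -0.8 kcal/mol between the gas phase and the conductor-like model of toluene; the 1,3-dioxolan-2-yl member's shifts by -0.9 kcal/mol; with its sign, the difference is -1.4 kcal/mol before and -1.5 kcal/mol after the change, 0.1 kcal/mol apart. The count for this class covers 124 pairs built from 141 reactions: signs aside, the median is 0.8 kcal/mol for a reaction energy's shift and 0.3 kcal/mol for a difference's change, and 0.6 kcal/mol bounds the change in eight pairs out of ten; a lower member is named in the gas phase in 96 pairs; in the conductor-like model of toluene that member stays lower in 90, gives way in none, and the call is too close in 6; this pair was itself counted for the class. In the case of one more pair from this class, the difference in the conductor-like model of toluene can be put equal to the one in the gas phase, a rule that is off by 0.6 kcal/mol or less eight times out of ten; the ranking is kept in 90 of 96 ranked pairs; for a single reaction energy the median shift is 0.8 kcal/mol: at least twice a difference's 0.3 kcal/mol; the counts compare one setting with the other and give no verdict on the continuum model. For this pair the rule is off by 0.1 kcal/mol, a miss within the 0.6 kcal/mol that covers eight pairs in ten; in the gas phase as in the conductor-like model of toluene, the lower reaction energy belongs to the 1,3-dioxolan-2-yl member.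

How often such an estimate holds was counted on some computed cases of the class; for further cases it may hold less often.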